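The question: which bonds change in the step `c1ccc([C@@H:5]2[CH:2]=[C:9](c3ccco3)[CH2:1][N:6]=[N:8]2)cc1>>c1ccc(/[CH:5]=[CH:2]/[C:9](c2ccco2)=[CH2:1])cc1.[N:6]#[N:8]`, and how high is its barrier?

Answer. In the reactant `[CH:2]1=[C:9](c2ccco2)[CH2:1][N:6]=[N:8][C@@H:5]1c1ccccc1` the phenyl group sits on C5, a ring carbon that also bears one hydrogen and is bonded to C2 and N8. The furan ring sits on C9, joined through its carbon next to oxygen, and C9 holds a double bond to C2, which carries one hydrogen. C1 is a methylene group between C9 and N6. Read round, the six-membered ring runs C5, C2, C9, C1, N6, N8, and it holds two double bonds, C9-C2 and N6-N8. Each nitrogen has one bond to a ring carbon, and those two carbons are C1 and C5.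

One product is dinitrogen `[N:6]#[N:8]`, which holds neither carbon. So C1-N6 breaks, C5-N8 breaks, and the two nitrogens leave as one molecule, with N6-N8 gaining triple-bond character. The carbon chain that stays runs C5, C2, C9, C1, and each of its ends has lost its bond to nitrogen. In that chain C2-C5 rises to a double bond, C1-C9 rises to a double bond, and C9-C2 drops to a single bond. The result is the diene `[CH2:1]=[C:9](/[CH:2]=[CH:5]/c1ccccc1)c1ccco1`, with the phenyl group on C5, the furan ring on C9 and C1 as a methylene end. As drawn, the phenyl group and C9 lie trans across C2-C5. All six bond changes belong to the same step.

How high is the barrier of this step?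

Energies are electronic, at B3LYP-D3(BJ)/def2-SVP; the barrier is counted from the minimum at the reactant end of the path; each number in a solvent rests on single points at the gas-phase geometries and is set against the gas phase; 0.5 kcal/mol or less counts as about the same. The calculation finds a barrier of 6.4 kcal/mol in the gas phase. For acetonitrile, the conductor-like model raises the barrier by 1.2 kcal/mol; SMD raises it by 1.7 kcal/mol. For toluene, the conductor-like model raises the barrier by 0.7 kcal/mol; SMD raises it by 1.1 kcal/mol. Between the two solvents in the conductor-like model the barrier differs by 0.5 kcal/mol, which counts as about the same. By charge is meant the IAO charge. The labelled atoms are the four ring carbons C1, C2, C5 and C9 and the two ring nitrogens N6 and N8; at them C1-N6 and C5-N8 break, C1-C9 and C2-C5 rise to double bonds, C9-C2 drops to a single bond, and N6-N8 gains triple-bond character. The labelled atoms bear about as much charge, whatever its sign, at the transition state as at the reactant end of the path. Of every 100 steps computed alike whose labelled atoms bear about as much charge, signs aside, at the transition state, acetonitrile in the conductor-like model lowers the barrier in 51, leaves it about the same in 33 and raises it in 16: this step is one of the 16 with the higher barrier; in SMD acetonitrile raises this step's barrier.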